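The bonds to be made and broken, named by their atom labels, can be read from the reaction as drawn: `Cl[C:4]([CH:3]=[CH2:2])=[CH2:8].C1CC1[CH:1]=[O:5]>>Cl[C:4]1=[CH:3][CH2:2][O:5][C@H:1](C2CC2)[CH2:8]1`. As drawn, from left to right, this step is a hetero-Diels-Alder reaction of a diene with a heterodienophile. Two molecules stand on the left. The diene `[CH2:2]=[CH:3][C:4](=[CH2:8])Cl` is an open chain of four carbons, C2, C3, C4 and C8, with double bonds at C3-C2 and C8-C4 and a chlorine on C4. The heterodienophile `[O:5]=[CH:1]C1CC1` is an aldehyde whose carbonyl group consists of C1 and O5, with a cyclopropyl group on C1. One molecule stands on the right: `Cl[C:4]1=[CH:3][CH2:2][O:5][C@H:1](C2CC2)[CH2:8]1`, a six-membered ring of five carbons and one oxygen, O5. Two bonds are new in it. C8-C1 forms between the methylene end on the chlorine-bearing carbon and the carbonyl carbon, which bears the cyclopropyl group. C2-O5 forms between the other methylene end and the carbonyl oxygen. No pair of bonded atoms comes apart; what is gone is double-bond character. C8-C4 drops to a single bond, C3-C2 drops to a single bond, and C1-O5 drops to a single bond. C4-C3 rises to a double bond, and the chlorine at C4 now stands on that double bond. C1 is a stereocentre in the product, drawn as one configuration. In this class two molecules become one; everything here is at B3LYP-D3(BJ)/def2-SVP in the gas phase, the geometries and harmonic frequencies too; the two reaction energies told here are taken between the separate, relaxed molecules of the two sides, as the product side's energy less the reactant side's. The electronic reaction energy of this step, -25.0 kcal/mol, becomes -19.8 kcal/mol with zero-point energy: the correction amounts to +5.2 kcal/mol. Zero-point energy is what vibrations hold even at absolute zero; two molecules end as one, so free motion has turned into further vibrations, and the product side holds more zero-point energy. Taking every class together, over 22,029 computed steps in which two molecules become one, none larger than 28 non-hydrogen atoms, the correction has a median of +4.5 kcal/mol, and four in five lie between +3.4 kcal/mol and +5.6 kcal/mol; for a similar step of a class not counted here: add 4.5 kcal/mol to its electronic reaction energy; margin 1.1 kcal/mol. That count is mostly of cycloadditions, though, and a whole class of any kind can lie outside its margin. Narrowed to this class (648 counted steps) the median correction is +5.0 kcal/mol and four in five fall between +3.4 kcal/mol and +5.7 kcal/mol; this step lies inside that range. With the class known, add 5.0 kcal/mol to a further step's electronic reaction energy to get the one with zero-point energy, with a margin of 1.6 kcal/mol, as far as that range reaches from the median; both margins are on the correction between the two kinds of energy, neither on the level's own error. Worked on this step, the rule by the count of molecules gives -20.5 kcal/mol; computed: -19.8 kcal/mol; 0.7 kcal/mol apart, inside the count's margin of 1.1 kcal/mol. With the class known, -25.0 kcal/mol plus 5.0 kcal/mol comes to -20.0 kcal/mol, which leaves 0.2 kcal/mol to the computed -19.8 kcal/mol, inside the class's margin of 1.6 kcal/mol; here the class's rule comes nearer.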